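`C/[N+:8]([CH2-:9])=[CH:6]/[C:2](C)=O.CS[C:4]#[CH:7]`

The group on C6 is the one change: acetyl in one reaction, methyl in the other. I write down the two starting molecules, `[CH2-]/[N+](C)=C\C(C)=O` for the acetyl member and `[CH2-]/[N+](C)=C\C` for the methyl member. Both meet `C#CSC`. Nothing else differs. I need the labels, and the acetyl case shows them: `C/[N+:8]([CH2-:9])=[CH:6]/[C:2](C)=O.CS[C:4]#[CH:7]>>CS[C:4]1=[CH:7][C@@H:6]([C:2](C)=O)[N:8](C)[CH2:9]1`.

I read the drawing. C9 carries the formal negative charge and N8 the formal positive charge. C4 carries the sulfur, and C7 carries a hydrogen. Two bonds form, C6-C7 and C9-C4, the triple bond C7-C4 drops to a double bond, and the double bond C6-N8 drops to a single bond. The product has a ring of five atoms: C4, C7, C6, N8 and C9. So the varied group sits directly on C6, an atom that gains a bond. In the acetyl member C6 is bonded to C2, a carbonyl carbon.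

I fix my questions now. What does the swap do to the barrier? Does the bond at C6 register it? What about the bond at the other end of the ring?

I start with energies. What follows is electronic energy at ωB97M-V/def2-TZVP on geometries from B3LYP-D3(BJ)/def2-SVP in the gas phase, with each barrier counted from the separated molecules, wherever nothing else is named. In the calculation, from the acetyl member to the methyl member the barrier in electronic energy above the separated molecules at ωB97M-V/def2-TZVP//B3LYP-D3(BJ)/def2-SVP in the gas phase goes down by 5.2 kcal/mol, from 3.1 kcal/mol to -2.1 kcal/mol. How does the pair look with the method that made the geometries? Computed there, the barrier in electronic energy above the separated molecules at B3LYP-D3(BJ)/def2-SVP in the gas phase for the acetyl member, 0.1 kcal/mol, is higher than that for the methyl member, -5.1 kcal/mol.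

Now the two saddle points, bond by bond. The bond orders are of Wiberg's kind, in the IAO basis, at B3LYP-D3(BJ)/def2-SVP. Which bond do I ask about to begin with? The one on the varied atom, C6-C7. In the optimised structures, the two members are about the same in the C6-C7 distance and the share of its change in bond order that C6-C7 has made, all at the transition state. I write that down and turn to C9-C4. In the product C9 reaches C6 through N8, and C4 reaches it through C7. How long is this bond in each member? The optimised geometries give this: C9-C4 at the transition state of the acetyl member, 2.40 Å, is shorter than that bond at the transition state of the methyl member, 2.61 Å. How far has it come? Here, the share of its change in bond order that C9-C4 has made at the transition state of the methyl member, 15%, is smaller than that at the transition state of the acetyl member, 23%.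

Next I look inside each member. For the acetyl member, C6-C7 at the transition state of the acetyl member, 2.43 Å, and C9-C4, 2.40 Å, are about the same, and C9-C4 and C6-C7 are about equally far along at the transition state of the acetyl member. For the methyl member, C6-C7 at the transition state of the methyl member, 2.45 Å, is shorter than C9-C4, 2.61 Å. Where do the two saddle points stand on the path? The calculation finds that the transition state is early in both members.

I go to the end of the step. There, the reaction energy in electronic energy between the separate, relaxed molecules of the two sides at ωB97M-V/def2-TZVP//B3LYP-D3(BJ)/def2-SVP in the gas phase for the acetyl member, -73.9 kcal/mol, is higher than that for the methyl member, -87.7 kcal/mol.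

Does the C9-C4 distance at the transition state go along with the barrier here?

In this pair the lower barrier in electronic energy above the separated molecules at ωB97M-V/def2-TZVP//B3LYP-D3(BJ)/def2-SVP in the gas phase goes with the longer C9-C4 distance at the transition state.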